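`COC(=O)[C:3]1=[C:7](c2ccco2)[C@@H:9]2O[C@H:2]1[CH:5]=[CH:8]2`

A: The ester group sits on C3 and the furyl group on C7, and those two carbons share the drawn double bond. The oxygen bridge joins C2 and C9, while C5 and C8 form the other two-carbon bridge, with a double bond of their own.

B: Write out the step.

A: As drawn, it runs `COC(=O)[C:3]1=[C:7](c2ccco2)[C@@H:9]2O[C@H:2]1[CH:5]=[CH:8]2>>COC(=O)[c:3]1[c:7](-c2ccco2)[cH:9]o[cH:2]1.[CH:8]#[CH:5]`. The step drawn here, read from left to right, is a retro-Diels-Alder loss of an alkyne from a 7-oxanorbornadiene to a furan. C9-C8 and C2-C5 break, and C5 and C8 leave as the alkyne.

B: What would one guess for the climb from the structures alone?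

A: The forecaster pictured both sigma bonds stretching in one concerted motion. The forecaster reasoned that the ester and furyl groups would leave the barrier close to that of the unsubstituted oxanorbornadiene because they sat away from the breaking bonds. It mistakenly expected acetylene loss to cost less than ethylene loss, though in comparable retro-Diels-Alder steps acetylene loss usually has the higher barrier.

B: And for the energy of the whole step?

A: The forecaster thought that the new furan ring would pay back part of the cost of the two sigma bonds. It reasoned that the second pi bond of the triple bond would be weak, so the step should stay uphill in electronic energy.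

B: How is the barrier counted?

A: Unless something else is named, an energy here is an electronic energy at ωB97M-V/def2-TZVP on geometries from B3LYP-D3(BJ)/def2-SVP in the gas phase, and a barrier is counted from the reactant at its lowest located minimum. The saddle point gives a barrier in electronic energy above the reactant at its lowest located minimum at ωB97M-V/def2-TZVP//B3LYP-D3(BJ)/def2-SVP in the gas phase that comes to 43.7 kcal/mol. The blind forecast of 36.0 kcal/mol for the barrier in electronic energy above the reactant at its lowest located minimum at ωB97M-V/def2-TZVP//B3LYP-D3(BJ)/def2-SVP in the gas phase came out 7.7 kcal/mol too low.

B: Go through the other kinds of energy.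

A: Next comes a barrier in electronic energy with zero-point energy above the reactant at its lowest located minimum at ωB97M-V/def2-TZVP//B3LYP-D3(BJ)/def2-SVP in the gas phase that comes to 40.3 kcal/mol. Behind it stands a barrier in enthalpy above the reactant at its lowest located minimum at ωB97M-V/def2-TZVP//B3LYP-D3(BJ)/def2-SVP in the gas phase that comes to 41.0 kcal/mol. The calculation then yields a barrier in free energy (harmonic, 1 atm) above the reactant at its lowest located minimum at ωB97M-V/def2-TZVP//B3LYP-D3(BJ)/def2-SVP in the gas phase that comes to 39.6 kcal/mol.

B: And the low modes?

A: Their treatment brings a barrier in free energy (low modes after Grimme, 1 atm) above the reactant at its lowest located minimum at ωB97M-V/def2-TZVP//B3LYP-D3(BJ)/def2-SVP in the gas phase that comes to 39.8 kcal/mol.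

B: What does a standard state fix?

A: The standard state is the reference concentration to which a free energy refers, a fixed pressure for a gas and a fixed molarity for a dissolved species. The harmonic count there shows a barrier in free energy (harmonic, 1 M) above the reactant at its lowest located minimum at ωB97M-V/def2-TZVP//B3LYP-D3(BJ)/def2-SVP in the gas phase that comes to 39.6 kcal/mol. The low-mode count there shows a barrier in free energy (low modes after Grimme, 1 M) above the reactant at its lowest located minimum at ωB97M-V/def2-TZVP//B3LYP-D3(BJ)/def2-SVP in the gas phase that comes to 39.8 kcal/mol.

B: From where else can the count start?

A: The minimum at the reactant end of the path is a zero of its own, and it gives a barrier in electronic energy above the minimum at the reactant end of the path at ωB97M-V/def2-TZVP//B3LYP-D3(BJ)/def2-SVP in the gas phase that comes to 43.7 kcal/mol.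

B: Where does the step lead?

A: The path carries a reaction energy in electronic energy between the minima at the two ends of the path at ωB97M-V/def2-TZVP//B3LYP-D3(BJ)/def2-SVP in the gas phase that comes to 16.8 kcal/mol. It also carries a reaction energy in electronic energy between the minima at the two ends of the path at B3LYP-D3(BJ)/def2-SVP in the gas phase that comes to 15.9 kcal/mol. The step shows a reaction energy in electronic energy between the separate, relaxed molecules of the two sides at ωB97M-V/def2-TZVP//B3LYP-D3(BJ)/def2-SVP in the gas phase that comes to 20.4 kcal/mol. The blind forecast of 7.0 kcal/mol for the reaction energy in electronic energy between the separate, relaxed molecules of the two sides at ωB97M-V/def2-TZVP//B3LYP-D3(BJ)/def2-SVP in the gas phase came out 13.4 kcal/mol too low.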